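In `Fc1c(F)c(F)c([C:2]2=[CH:4][C@@H:7]3O[C@H:6]2[CH:3]=[CH:9]3)c(F)c1F>>Fc1c(F)c(F)c([C:2]#[CH:4])c(F)c1F.o1[cH:7][cH:9][cH:3][cH:6]1` the bonds that must be broken are C7-C4 and C6-C2, and each bond to be made joins atoms that are already neighbours. The step drawn here, read from left to right, is a retro-Diels-Alder loss of an alkyne from a 7-oxanorbornadiene to a furan. The reactant is a bicycle built on a six-membered carbon ring, C2, C4, C7, C9, C3 and C6, across which one oxygen atom links C7 and C6. That oxygen closes two five-membered rings, one through C4 and C2, the other through C9 and C3. The ring holds two drawn double bonds, C2-C4 and C9-C3. C7 and C6 are the bridgehead carbons: each carries one hydrogen and is bonded to the oxygen, to one carbon of the C2-C4 double bond and to one carbon of the C9-C3 double bond. C4, C3 and C9 each carry one hydrogen, while C2 carries the pentafluorophenyl group, a benzene ring with fluorine on all five remaining positions. Of the two bonds that break, C7-C4 ends at the hydrogen-bearing alkene carbon and C6-C2 at the aryl-bearing one. Their loss parts the molecule in two. In the fragment with the oxygen, C7-C9 rises to a double bond, C3-C6 rises to a double bond and C9-C3 drops to a single bond; in the other fragment, C2-C4 rises to a triple bond. The products are the furan `[cH:3]1[cH:9][cH:7]o[cH:6]1`, with C7 and C6 now the ring carbons next to oxygen, each bearing one hydrogen, and the terminal alkyne `[CH:4]#[C:2]c1c(F)c(F)c(F)c(F)c1F`, whose triple bond carries hydrogen on C4 and the pentafluorophenyl group on C2. In this class one molecule passes through the saddle point; its barriers here are measured from the reactant at its lowest located minimum, at B3LYP-D3(BJ)/def2-SVP, on that level's own geometries and harmonic frequencies, the gas ideal at 1 atm, 298.15 K. A Gibbs free energy of activation adds to the electronic barrier the changes in zero-point energy, thermal enthalpy and, times minus the temperature, entropy. For this step the calculation gives 35.4 kcal/mol in electronic energy and 31.1 kcal/mol in free energy: its correction is -4.3 kcal/mol. The class is counted over 222 steps: their median correction is -3.8 kcal/mol, and four in five of them fall between -4.3 kcal/mol and -3.0 kcal/mol; the step told here lies at the lower end of that range. With 3.8 kcal/mol taken off, the electronic barrier met the barrier in free energy within 0.8 kcal/mol in at least four of five counted steps; the same serves for a further step of the class. 35.4 kcal/mol less 3.8 kcal/mol leaves 31.6 kcal/mol; computed: 31.1 kcal/mol; the gap, 0.5 kcal/mol, lies inside the margin.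

How often such an estimate holds was counted on some computed cases of the class; for further cases it may hold less often.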